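`[NH:1]([c:8]1c2cccc(c2n[cH:6][c:5]1-[c:7]1[n:4]([CH2:9]COC)c(S)n[n:3]1)C(F)(F)F)CCC(C)(C)C`

A: A quinoline and a triazole make up this molecule, joined by a single bond from C5 of the quinoline to C7 of the triazole. The triazole also carries a thiol group, and the quinoline a trifluoromethyl group. Here it is: `[NH:1]([c:8]1c2cccc(c2n[cH:6][c:5]1-[c:7]1[n:4]([CH2:9]COC)c(S)n[n:3]1)C(F)(F)F)CCC(C)(C)C`

B: The moving part is C7-C5, with the triazole turning against the quinoline. The step is the passage of two joined aromatic rings through one plane.

A: What supplied the numbers?

B: The origin of energies and structures is the neural network potential OrbMol v2.

A: Which atoms flank the moving bond?

B: Of the four atoms beside the axis, N4 bears a methylene carbon, N3 is bare, C8 bears a nitrogen substituent and C6 bears a hydrogen. H9 sits on that methylene, H1 sits on the nitrogen at C8, and H6 is the hydrogen on C6.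

A: The forecaster had only the drawing and the motion to go on.

B: The forecaster saw the two sides of the bond as very different. N3 looked attractive rather than crowded, as H1 could donate to it and close a hydrogen-bonded ring that rewarded near-coplanarity and kept the amino group conjugated with the quinoline. The N4 side resisted flattening, the forecaster reasoned, as the methylene and H6 pressed together in the plane and the bond and its neighbouring angles had to splay. The forecaster settled on a clearly twisted minimum, short of perpendicular, as the hydrogen bond and residual conjugation pulled toward flatness. On the way to the flat form, the forecaster pictured the chain swinging its methylene hydrogens out of the plane, with H6 small, the hydrogen bond tighter and conjugation between the rings improved. Those effects offset much of the strain, and the forecaster anticipated a modest barrier, set mainly by the methylene against H6 and by small angle distortions.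

A: What came out for the twist?

B: At the start the angle between the two ring planes is about 40°, at the saddle point 2°, at the end about 35°. For the twist at the start the forecast came to 50°, about 10° too wide.

A: What does the geometry look like along the way?

B: At the transition state N4 faces C6 and N3 faces C8. At the saddle point the dihedral angle N4-C7-C5-C8 comes to 177°. Where N4 passes C6, the nearest approach is H9···H6 at 1.86 Å. Where N3 passes C8, N3···H1 closes to 1.80 Å at the saddle. C7-C5 is 1.47 Å at all three points. The angle C7-C5-C8 goes from 121° at the start to 121° in the transition state and to 122° at the end.

A: What does the passage cost?

B: Barriers start from the starting form, as gas-phase electronic energy. The molecule makes a climb of 3.5 kcal/mol to the saddle point. The path was followed from a single starting conformer. For the barrier the guess was 4.5 kcal/mol, 1.0 kcal/mol too high. The step ends 1.0 kcal/mol above its start. That leaves 2.5 kcal/mol for the reverse step.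

A: What reference lies behind those energies?

B: The potential approximates ωB97M-V with def2-TZVPD.

A: Does the calculation cover the other passage too?

B: Only this passage was computed, not the one that brings N4 past C8.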